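`C[Se@:8](=[O:1])[CH2:9][CH2:3]c1ccccc1F`

How high is the barrier of this step, and what does that one number count from?

Start with the drawing. Se8 carries a methyl group, the doubly drawn oxygen O1 and the methylene carbon C9. C9 is joined to C3, and C3 carries the hydrogen H3 and a benzene ring with a fluorine on the carbon next to the point of attachment. The whole step reads `C[Se@:8](=[O:1])[CH2:9][CH2:3]c1ccccc1F>>C[Se:8][OH:1].Fc1ccccc1[CH:3]=[CH2:9]`.

As drawn, from left to right, this step is a selenoxide syn elimination.

Reading across, the H3-O1 bond forms, while the H3-C3 and C9-Se8 bonds break. C3-C9 rises to a double bond, and Se8-O1 drops to a single bond. The reacting atoms form a ring of five atoms at the transition state.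

The forecaster reasoned that the carbon-selenium bond would be weak and cheap to break. It reasoned that the benzylic position would spread the forming double bond into the ring. It also thought the ring fluorine would add a slight pull on H3. A low barrier was therefore expected. The forecaster thought the new oxygen-hydrogen bond and the conjugated alkene would outweigh the bonds broken. It expected a moderately downhill reaction, tempered by the loss of the strong selenium-oxygen double bond.

To put numbers on the step, the convention comes first. What follows is electronic energy at ωB97M-V/def2-TZVP on geometries from B3LYP-D3(BJ)/def2-SVP in the gas phase wherever nothing else is named, with each barrier counted from the reactant at its lowest located minimum. The calculation finds a 25.0 kcal/mol barrier in electronic energy above the reactant at its lowest located minimum at ωB97M-V/def2-TZVP//B3LYP-D3(BJ)/def2-SVP in the gas phase.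

The blind forecast of 19.0 kcal/mol for the barrier in electronic energy above the reactant at its lowest located minimum at ωB97M-V/def2-TZVP//B3LYP-D3(BJ)/def2-SVP in the gas phase came out 6.0 kcal/mol too low.

A barrier also depends on where the count begins. The minimum at the reactant end of the path is a starting point of its own. That count gives a 20.6 kcal/mol barrier in electronic energy above the minimum at the reactant end of the path at ωB97M-V/def2-TZVP//B3LYP-D3(BJ)/def2-SVP in the gas phase.

Now the level of theory. On the geometries optimised at B3LYP-D3(BJ)/def2-SVP, the saddle point's and those of the minima on both sides, the barrier in electronic energy above the reactant at its lowest located minimum in the gas phase comes to 18.1 kcal/mol at B3LYP-D3(BJ)/def2-SVP, 20.5 kcal/mol at B3LYP-D3(BJ)/6-31G(d), 18.9 kcal/mol at PBE0-D3(BJ)/def2-SVP and 25.0 kcal/mol at ωB97M-V/def2-TZVP. One comparison changes the basis set alone. Set against B3LYP-D3(BJ)/def2-SVP, B3LYP-D3(BJ)/6-31G(d)//B3LYP-D3(BJ)/def2-SVP raises the barrier, counted from the reactant at its lowest located minimum, by 2.4 kcal/mol, both in electronic energy in the gas phase. The other keeps the basis set and changes the functional. Set against B3LYP-D3(BJ)/def2-SVP, PBE0-D3(BJ)/def2-SVP//B3LYP-D3(BJ)/def2-SVP moves the barrier, counted from the reactant at its lowest located minimum, by 0.8 kcal/mol, which counts as about the same, both in electronic energy in the gas phase.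

Continuum media come last, one solvent at a time. Going from the gas phase to a conductor-like polarizable continuum model of acetonitrile at B3LYP-D3(BJ)/def2-SVP, in electronic energy, raises the barrier, counted from the reactant at its lowest located minimum, by 1.7 kcal/mol, and going from the gas phase to the SMD (solvation model based on density) continuum model of acetonitrile at B3LYP-D3(BJ)/def2-SVP, in electronic energy, raises the barrier, counted from the reactant at its lowest located minimum, by 1.1 kcal/mol. The second solvent gets the same two treatments. Going from the gas phase to a conductor-like polarizable continuum model of toluene at B3LYP-D3(BJ)/def2-SVP, in electronic energy, moves the barrier, counted from the reactant at its lowest located minimum, by 0.9 kcal/mol, which counts as about the same, and going from the gas phase to the SMD (solvation model based on density) continuum model of toluene at B3LYP-D3(BJ)/def2-SVP, in electronic energy, moves the barrier, counted from the reactant at its lowest located minimum, by 0.6 kcal/mol, which counts as about the same.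

That leaves where the step leads. The path ends with a reaction energy in electronic energy between the minima at the two ends of the path at ωB97M-V/def2-TZVP//B3LYP-D3(BJ)/def2-SVP in the gas phase that comes to -6.0 kcal/mol. The geometry's own level gives a reaction energy in electronic energy between the minima at the two ends of the path at B3LYP-D3(BJ)/def2-SVP in the gas phase that comes to -9.5 kcal/mol. The products, once apart, give a reaction energy in electronic energy between the separate, relaxed molecules of the two sides at ωB97M-V/def2-TZVP//B3LYP-D3(BJ)/def2-SVP in the gas phase that comes to 3.2 kcal/mol.

The blind forecast of -8.0 kcal/mol for the reaction energy in electronic energy between the separate, relaxed molecules of the two sides at ωB97M-V/def2-TZVP//B3LYP-D3(BJ)/def2-SVP in the gas phase came out 11.2 kcal/mol too low.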